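Which bonds have to be made and broken when the two molecules of `CO[C:7]([CH:4]=[CH2:8])=[CH2:6].O=C[C:1](Cl)=[CH2:5]>>CO[C:7]1=[CH:4][CH2:8][CH2:5][C@:1](Cl)(C=O)[CH2:6]1` become one, and what sits at the reacting atoms? As drawn, from left to right, this step is a Diels-Alder reaction. C8-C5 and C6-C1 are the two bonds to be made, each a new carbon-carbon link between the two molecules. No pair of bonded atoms comes apart; what is lost is the second bond of each of three double bonds. C7-C6 drops to a single bond, C8-C4 drops to a single bond, and C5-C1 drops to a single bond, while C4-C7 rises to a double bond. The diene, `[CH2:8]=[CH:4][C:7](=[CH2:6])OC`, is a butadiene whose four carbons run C6, C7, C4, C8; C6 and C8 are its two methylene ends, C7 carries a methoxy group, and C4 carries one hydrogen. The dienophile, `[CH2:5]=[C:1](Cl)C=O`, is an aldehyde with a methylene end at C5, and its other alkene carbon, C1, carries a chlorine atom and the formyl group. The product, `CO[C:7]1=[CH:4][CH2:8][CH2:5][C@:1](Cl)(C=O)[CH2:6]1`, is a cyclohexene whose six-membered ring holds all six of these carbons, and C1 is drawn in it as a stereocentre of one stated configuration. In this class two molecules become one; the two reaction energies told here are taken between the separate, relaxed molecules of the two sides, as the product side's energy less the reactant side's; geometries, harmonic frequencies and energies are all computed at B3LYP-D3(BJ)/def2-SVP in the gas phase; each species counts as an ideal gas at 1 atm, 298.15 K. This step's reaction energy is -48.4 kcal/mol in electronic energy and -29.5 kcal/mol in free energy: a correction of +18.9 kcal/mol. +15.0 kcal/mol is the entropy term by itself: two freely moving molecules have become one, which trades translation and rotation for vibration; beside the entropy term stands +3.9 kcal/mol of zero-point energy and thermal enthalpy. Taking every class together, over 22,021 computed steps in which two molecules become one, none larger than 28 non-hydrogen atoms, the median of the corrections is +18.1 kcal/mol and four in five fall between +16.1 kcal/mol and +19.7 kcal/mol; for a similar step of a class not counted here: add 18.1 kcal/mol to its electronic reaction energy; margin 2.0 kcal/mol. That margin comes from the classes counted, most of them cycloadditions, and does not hold for every class: many steps that join two molecules add only about 15 kcal/mol. Narrowed to this class (4,078 counted steps) the median correction is +18.9 kcal/mol and four in five fall between +17.3 kcal/mol and +19.7 kcal/mol; the step told here stands inside that range. The finer rule puts the reaction energy in free energy of a further step of the class at its electronic reaction energy plus 18.9 kcal/mol, margin 1.6 kcal/mol, that range's farthest reach from its median; it is the correction's spread that the margin measures: how accurate the reaction energy is at this level is another matter. This step by the coarser rule: -30.3 kcal/mol, against -29.5 kcal/mol from the calculation, a gap of 0.8 kcal/mol, inside that rule's margin of 2.0 kcal/mol. With the class's median, -48.4 kcal/mol plus 18.9 kcal/mol, the estimate for this step, -29.5 kcal/mol, meets the computed value to the tenth; the nearer estimate is the class's.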